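In `CO[C:3]1=[CH:9][CH2:4][CH2:8][CH:7]=[C:6]1C`, a six-membered ring, the methoxy group sits on C3 and the methyl group on C6, two neighbouring ring carbons that bear no hydrogen. The reacting ring atoms are the neighbouring methylene carbons C4 and C8, each with two hydrogens; C4 is bonded to C9 and C8 to C7, and C9 and C7 each bear one hydrogen. The double bonds of the ring are C3-C9 and C7-C6. The other reactant, `[CH:5]#[CH:2]`, has a triple bond, C5-C2, with one hydrogen on each carbon. The reaction as drawn is `CO[C:3]1=[CH:9][CH2:4][CH2:8][CH:7]=[C:6]1C.[CH:5]#[CH:2]>>CO[c:3]1[cH:9][cH:4][cH:8][cH:7][c:6]1C.[CH2:5]=[CH2:2]`. The step drawn here, read from left to right, is a transfer of two hydrogens from a cyclohexadiene to an alkyne, drawn as one step. The bonds H4-C4 and C8-H8 break, and the bonds H4-C5 and H8-C2 form: H4 passes from C4 to C5, and H8 from C8 to C2. C4-C8, C4-C9, C8-C7 and C3-C6, single bonds in the diene, gain double-bond character, and C3-C9 and C7-C6, double bonds in the diene, become bonds of a benzene ring. That benzene ring, in `CO[c:3]1[cH:9][cH:4][cH:8][cH:7][c:6]1C`, is new, and C4 and C8 each bear one hydrogen in it. C5-C2 drops to a double bond, in `[CH2:5]=[CH2:2]`, and C5 and C2 each bear two hydrogens. The class here is one where two molecules meet at the saddle point; the barriers stand above the separated molecules, and B3LYP-D3(BJ)/def2-SVP supplied energies, geometries and harmonic frequencies, for ideal gases at 298.15 K, 1 atm each. To reach a free energy of activation the electronic barrier is corrected for zero-point energy, for thermal enthalpy and, through minus the temperature times its change, for entropy. This step's barrier is 23.5 kcal/mol in electronic energy and 30.5 kcal/mol in free energy: a correction of +7.0 kcal/mol. Two molecules become one unit at the saddle point, so free motion turns into vibration: the entropy term alone comes to +10.6 kcal/mol. Among 46 steps of this class the correction runs from +7.1 kcal/mol to +9.1 kcal/mol in four cases of five, with +7.6 kcal/mol as its median; the step told here lies under that range. With only the electronic barrier of a further step in hand: add 7.6 kcal/mol, keep 1.5 kcal/mol as margin; at least four of five counted steps lay inside. Applied here the rule yields 31.1 kcal/mol, the calculation 30.5 kcal/mol; that leaves 0.6 kcal/mol, which is inside the margin; the margin is the greater distance from the median to an end of the range, so a step past the end nearer the median may still fall inside it. With the geometries unchanged, a better level, ωB97M-V/def2-TZVP, gives this step an electronic barrier of 34.5 kcal/mol.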